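Look first at what sits on the reacting atoms in `Fc1cccc([N:8]=[N+:6]=[N-:9])c1.C[C:3]#[C:1]C(F)F>>C[c:3]1[n:8](-c2cccc(F)c2)[n:6][n:9][c:1]1C(F)F`. N8 carries the aryl ring, with its fluorine in the meta position. N9 is the bare end of the azide and carries nothing. C3 bears a methyl group, and C1 bears a difluoromethyl group. What has to happen? You need two new bonds, so N8-C3 forms and N9-C1 forms. The product's ring holds five atoms, and you will find the methyl group, the aryl ring and the difluoromethyl group on neighbouring ring atoms.

The step drawn here, read from left to right, is a 1,3-dipolar cycloaddition of an azide to an alkyne.

How high should the climb be, from the structures alone? The forecaster reasoned that the alkyne had to bend and the azide had to distort before the new bonds were worth anything. Two substituents on the triple bond should make matters harder than on a terminal alkyne. The difluoromethyl group should help N9 attack C1, and it should also shave a little off the climb. The forecaster judged that the effects of the fluorinated aryl ring would roughly cancel.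

And the energy released? The forecaster reasoned that two pi bonds were traded for two sigma bonds in a new ring, and it expected a large release. The neighbouring groups on that ring should take back some of the gain.

Now for the calculation, and one convention: unless something else is named, barriers are counted from the complex of the two partners and given in electronic energy, in the gas phase, at ωB97M-V/def2-TZVP//B3LYP-D3(BJ)/def2-SVP. The saddle point gives a barrier of 23.8 kcal/mol above the complex of the two partners, in electronic energy at ωB97M-V/def2-TZVP//B3LYP-D3(BJ)/def2-SVP in the gas phase. On the height of that climb, the blind forecast of 25.0 kcal/mol for the barrier in electronic energy above the complex of the two partners at ωB97M-V/def2-TZVP//B3LYP-D3(BJ)/def2-SVP in the gas phase turned out 1.2 kcal/mol too high, which counts as a hit.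

What do other levels say? One set of structures, the saddle point and the minima on both sides as optimised at B3LYP-D3(BJ)/def2-SVP, gives a barrier in electronic energy above the complex of the two partners in the gas phase of 20.7 kcal/mol at B3LYP-D3(BJ)/def2-SVP, 21.7 kcal/mol at B3LYP-D3(BJ)/def2-TZVP, 23.5 kcal/mol at M06-2X/6-31G(d), 20.1 kcal/mol at PBE0-D3(BJ)/def2-SVP and 23.8 kcal/mol at ωB97M-V/def2-TZVP. How far does each one move from the level of the geometry? With B3LYP-D3(BJ)/def2-SVP as the reference, B3LYP-D3(BJ)/def2-TZVP//B3LYP-D3(BJ)/def2-SVP moves the barrier, counted from the complex of the two partners, by no more than 1.0 kcal/mol, in electronic energy in the gas phase: the two values count as about the same. Next, with B3LYP-D3(BJ)/def2-SVP as the reference, PBE0-D3(BJ)/def2-SVP//B3LYP-D3(BJ)/def2-SVP moves the barrier, counted from the complex of the two partners, by no more than 0.6 kcal/mol, in electronic energy in the gas phase: the two values count as about the same. Then, with B3LYP-D3(BJ)/def2-SVP as the reference, M06-2X/6-31G(d)//B3LYP-D3(BJ)/def2-SVP gives a barrier, counted from the complex of the two partners, that is 2.8 kcal/mol higher, in electronic energy in the gas phase.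

Where does the step lead? The path ends at `Cc1c(C(F)F)nnn1-c1cccc(F)c1`. The calculation finds a reaction energy that comes to -65.4 kcal/mol between the minima at the two ends of the path, in electronic energy at B3LYP-D3(BJ)/def2-SVP in the gas phase. Beside it stands a reaction energy that comes to -68.9 kcal/mol between the minima at the two ends of the path, in electronic energy at ωB97M-V/def2-TZVP//B3LYP-D3(BJ)/def2-SVP in the gas phase. The blind forecast of -62.0 kcal/mol for the reaction energy in electronic energy between the minima at the two ends of the path at ωB97M-V/def2-TZVP//B3LYP-D3(BJ)/def2-SVP in the gas phase turned out 6.9 kcal/mol too high.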